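`CC(=O)O/[CH:9]=[CH:8]\[CH2:5][O:2][CH:7]=[CH2:1]`

The ring in which the bonds change holds six atoms, C1, C7, O2, C5, C8 and C9, taken in that order, and at the transition state it has the shape of a chair. All six belong to a single open-chain molecule, the reactant `CC(=O)O/[CH:9]=[CH:8]\[CH2:5][O:2][CH:7]=[CH2:1]`. At one end of the chain stands C1, a methylene carbon joined by a double bond to C7. C7 carries one hydrogen and is bonded to the ether oxygen O2. On the far side of O2 lies the methylene carbon C5, which is attached to C8. C8 is joined by a second double bond to C9, the other end of the chain. C8 and C9 each carry one hydrogen, and C9 also bears the one substituent of the reacting chain, an acetoxy group, attached through its single-bonded oxygen. This group and C5 stand on the same side of the double bond between C8 and C9.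

In this step, C1-C9 forms between the two ends of the chain and O2-C5 breaks in the middle of it. C7-O2 rises to a double bond, as does C5-C8, while C1-C7 drops to a single bond, as does C8-C9. The product is `CC(=O)O[C@@H:9]([CH2:1][CH:7]=[O:2])[CH:8]=[CH2:5]`. The acetoxy group remains on C9, which now also holds one hydrogen, the methylene carbon C1 and C8, and is a stereocentre as drawn. C1 links C9 to C7, which is now an aldehyde carbon with O2 as its carbonyl oxygen. C8 and C5 make up a vinyl group on C9, with C5 as its methylene end.

For this reaction's class there is a card, counted over 51 reactions that we computed ourselves; as drawn, each is a Claisen-type [3,3]-sigmatropic rearrangement of an allyl vinyl or allyl aryl ether, sulfide or amine, and each has a path that joins its two ends; all of them are computed here along the path that passes through a chair-shaped saddle point, start from a 6-substituted allyl vinyl ether, and vary in the (Z) group on the end carbon of the allyl part. The level is ωB97M-V/def2-TZVP//B3LYP-D3(BJ)/def2-SVP in the gas phase, the energies are electronic, and a barrier counts from the minimum at the reactant end of the path. The card's barriers have a median of 32.1 kcal/mol; eight of ten lie between 31.1 kcal/mol and 34.0 kcal/mol. Tried on its own members, each left out in turn, the median of the others misses the calculated barrier by 1.0 kcal/mol on the mean; 96% of these estimates lie within two kcal/mol. For this reaction the estimate, the median of the other members, is 32.2 kcal/mol. The calculation gives a barrier of 31.3 kcal/mol. That lies inside the span of the card's middle eight tenths. At 0.9 kcal/mol too high, the estimate's miss is about as large as the card's mean error of 1.0 kcal/mol. At the saddle point, for C1-C9 the card's middle eight tenths run from 2.35 Å to 2.44 Å, the card's estimate is 2.40 Å, the calculated length 2.36 Å; for O2-C5 the card's middle eight tenths run from 1.90 Å to 2.01 Å, the card's estimate is 1.96 Å, the calculated length 1.96 Å. The saddle point is central, judged by how far the bond changes have come.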